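`CC(O)(O)[C:1]1([OH:5])[O:3][CH:7]1O`

On C1 of `CC(O)(O)[C:1]1([OH:5])[O:3][CH:7]1O` sit a hydroxyl group, whose oxygen is O5, and a carbon that carries a methyl group and two hydroxyl groups of its own. On the neighbouring C7 sit one hydrogen and one hydroxyl group that bears no label. C1, O3 and C7 make up a three-membered ring, an epoxide, so each of the two ring carbons holds two oxygens, and C1 has no hydrogen on it. The whole step as drawn is `CC(O)(O)[C:1]1([OH:5])[O:3][CH:7]1O>>CC(O)(O)[C:1](=[O:3])[CH:7](O)[OH:5]`. By its class are meant the steps of two public data sets, computed anew, that share its pattern of bonds formed, broken and changed in order between the same elements.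

Four atoms take part: C1, C7, O3 and O5. The hydroxyl group on C1 passes from C1 to C7: C1-O5 breaks and C7-O5 forms, and O5 keeps its hydrogen on both sides of the arrow. C7-O3 breaks, which opens the epoxide on the side of C7. O3 stays on C1, and C1-O3 rises to a double bond. The carbon-carbon bond between the two ring carbons stays in place. The carbon with the methyl group and its two hydroxyl groups is drawn the same on both sides, as is the unlabelled hydroxyl group on C7, and every hydrogen stays on its atom. At the saddle point the reacting atoms form a ring of four atoms, C1, O3, C7 and O5 in that order. What is new in `CC(O)(O)[C:1](=[O:3])[CH:7](O)[OH:5]` is an open chain with a ketone at C1, and C7 now bears two hydroxyl groups, O5 and the unlabelled one, beside its hydrogen.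

Counted from the minimum at the reactant end of the path: electronic energies, gas phase, geometries from B3LYP-D3(BJ)/def2-SVP throughout. 34.2 kcal/mol at M06-2X/def2-TZVP, 29.9 kcal/mol at ωB97M-V/def2-TZVP: this step's barrier moves by -4.3 kcal/mol between the two. Of its class 112 steps are computed alike: for them that move has a median of -3.6 kcal/mol, and eight of ten lie between -5.0 kcal/mol and -2.8 kcal/mol: this step lies inside that span. A next step of this class computed alike: its barrier at M06-2X/def2-TZVP plus the class's median, give or take 1.4 kcal/mol, is what to expect at ωB97M-V/def2-TZVP: it held in eight of ten or more of these steps. For this step the sum is 30.6 kcal/mol and the barrier at ωB97M-V/def2-TZVP 29.9 kcal/mol: 0.7 kcal/mol apart, within the allowance; taken as it is, the barrier at M06-2X/def2-TZVP misses that at ωB97M-V/def2-TZVP by 4.3 kcal/mol; this step is one of the 112 steps counted.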